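In `C[C:2]1=[C:3](C=O)[C@@H:9]2[O:4][C:6](=O)[C@@:8]1(C(F)(F)F)[CH:1]=[CH:5]2>>O=[C:6]=[O:4].C[c:2]1[c:8](C(F)(F)F)[cH:1][cH:5][cH:9][c:3]1C=O`, a trifluoromethyl group sits on C8 and a hydrogen on C9, and these two carbons are the bridgeheads of the bicycle. Next to them, a methyl group sits on C2 and a formyl group on C3.

The step drawn here, read from left to right, is a retro-Diels-Alder loss of carbon dioxide from the bicyclic adduct of a 2-pyrone and an alkyne.

What stands on each side? The left side holds one molecule, in which three bridges of two atoms each join C8 to C9. One bridge is C2-C3, drawn double; another is C1-C5, also drawn double; the third is O4-C6, where C6 carries a carbonyl oxygen. The right side holds two molecules: carbon dioxide, built from C6, O4 and that carbonyl oxygen, and a benzene ring made up of C1, C2, C3, C5, C8 and C9. In that ring, C2 stands between C3 and C8.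

Which bonds are gone? Two bonds break: C8-C6, which joins the carbon bearing the trifluoromethyl group to the carbonyl carbon, and C9-O4, which joins the carbon bearing the hydrogen to the bridge oxygen. With both gone, the O4-C6 bridge is cut away from the carbon skeleton. C8 and C9 each have four neighbours on the left side and three on the right.

Which bonds are new? No pair of atoms that stood apart on the left is joined on the right. O4-C6 rises to a double bond. C1-C5 and C2-C3, drawn double on the left, are bonds of the benzene ring on the right, and so are C8-C1, C8-C2, C5-C9 and C9-C3, drawn single on the left.

The geometries come from B3LYP-D3(BJ)/def2-SVP and stay the same at both levels; each reaction energy is taken between the separate, relaxed molecules of the two sides; electronic energies in the gas phase are used throughout. For this step the calculation gives a reaction energy of -51.5 kcal/mol at B3LYP/def2-SVP and of -45.0 kcal/mol at B3LYP-D3(BJ)/def2-SVP: the reaction energy shifts by +6.5 kcal/mol. Over 367 counted steps of this class, the shift has its median at +5.7 kcal/mol; +5.4 kcal/mol to +6.4 kcal/mol holds eight of ten; this step is among those counted and lies over that span. For a further step in this class, the class's rule gives that step's reaction energy at B3LYP-D3(BJ)/def2-SVP as the one at B3LYP/def2-SVP plus 5.7 kcal/mol, with a margin of 0.7 kcal/mol, as far as that span reaches from the median; such a margin covers the move from one level to the other and says nothing of the error left at the second. For this step the rule yields -51.5 kcal/mol plus 5.7 kcal/mol, that is -45.8 kcal/mol, where B3LYP-D3(BJ)/def2-SVP gives -45.0 kcal/mol, a gap of 0.8 kcal/mol, outside the margin.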